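I start from the drawing: `CC(C)(C)O[C@@H:2]1[C:5](C)=[CH:1][O:3]1>>CC(C)(C)O/[CH:2]=[C:5](\C)[CH:1]=[O:3]`.

O3-C2 has to break. O3-C1 rises to a double bond. C5-C2 rises to a double bond. C1-C5 drops to a single bond. My list holds no bond between atoms that were apart, and all four entries belong to the ring. The reactant as drawn has a four-membered ring, and the product as drawn is an open chain. The tert-butoxy group stays on C2. The methyl group stays on C5. As drawn, from left to right, this step is a four-electron ring opening of a 2H-oxete.

That leaves me one saddle point to think about. How high is it? What do I mean by "high" when one saddle point can carry several numbers? Does the number move when I change the kind of energy? Does it move when I change the level on the same geometries? Does it move in a continuum medium?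

I need a baseline before anything else. Barriers are counted from the reactant at its lowest located minimum; unless something else is named they are given in electronic energy, in the gas phase, at ωB97M-V/def2-TZVP//B3LYP-D3(BJ)/def2-SVP. For my starting point I take a barrier in electronic energy above the reactant at its lowest located minimum at ωB97M-V/def2-TZVP//B3LYP-D3(BJ)/def2-SVP in the gas phase that comes to 14.2 kcal/mol.

Now I walk through the kinds of energy, one term at a time. Zero-point energy goes in, and I write down a barrier in electronic energy with zero-point energy above the reactant at its lowest located minimum at ωB97M-V/def2-TZVP//B3LYP-D3(BJ)/def2-SVP in the gas phase that comes to 13.1 kcal/mol. Thermal terms go in next, and I hold a barrier in enthalpy above the reactant at its lowest located minimum at ωB97M-V/def2-TZVP//B3LYP-D3(BJ)/def2-SVP in the gas phase that comes to 13.1 kcal/mol.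

The free energy of activation is the difference in free energy between the saddle point and the reactant, the quantity that enters the rate of the step. Here the calculation arrives at a barrier in free energy (harmonic, 1 atm) above the reactant at its lowest located minimum at ωB97M-V/def2-TZVP//B3LYP-D3(BJ)/def2-SVP in the gas phase that comes to 12.9 kcal/mol. The low modes are my next change, and I record a barrier in free energy (low modes after Grimme, 1 atm) above the reactant at its lowest located minimum at ωB97M-V/def2-TZVP//B3LYP-D3(BJ)/def2-SVP in the gas phase that comes to 13.0 kcal/mol. The standard state is my final change. I write a barrier in free energy (harmonic, 1 M) above the reactant at its lowest located minimum at ωB97M-V/def2-TZVP//B3LYP-D3(BJ)/def2-SVP in the gas phase that comes to 12.9 kcal/mol, and beside it a barrier in free energy (low modes after Grimme, 1 M) above the reactant at its lowest located minimum at ωB97M-V/def2-TZVP//B3LYP-D3(BJ)/def2-SVP in the gas phase that comes to 13.0 kcal/mol. I can ask the same thing at the level of the geometries. Going from electronic energy to free energy (harmonic, 1 M) at B3LYP-D3(BJ)/def2-SVP in the gas phase lowers the barrier, counted from the reactant at its lowest located minimum, by 1.3 kcal/mol.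

Now I keep the geometries and swap the level. On the geometries optimised at B3LYP-D3(BJ)/def2-SVP, the saddle point's and those of the minima on both sides, the barrier in electronic energy above the reactant at its lowest located minimum in the gas phase comes to 11.3 kcal/mol at B3LYP-D3(BJ)/def2-SVP, 11.0 kcal/mol at B3LYP/6-31G(d), 17.8 kcal/mol at M06-2X/6-31G(d), 13.7 kcal/mol at ωB97X-D/def2-TZVP and 14.2 kcal/mol at ωB97M-V/def2-TZVP. I measure each against the level of the geometries, one at a time. Going from B3LYP-D3(BJ)/def2-SVP to B3LYP/6-31G(d)//B3LYP-D3(BJ)/def2-SVP, in electronic energy in the gas phase, moves the barrier, counted from the reactant at its lowest located minimum, by 0.3 kcal/mol, which counts as about the same. Going from B3LYP-D3(BJ)/def2-SVP to M06-2X/6-31G(d)//B3LYP-D3(BJ)/def2-SVP, in electronic energy in the gas phase, raises the barrier, counted from the reactant at its lowest located minimum, by 6.5 kcal/mol. Going from B3LYP-D3(BJ)/def2-SVP to ωB97X-D/def2-TZVP//B3LYP-D3(BJ)/def2-SVP, in electronic energy in the gas phase, raises the barrier, counted from the reactant at its lowest located minimum, by 2.4 kcal/mol.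

Last come the continuum media. I begin with one solvent and its two models. Going from the gas phase to a conductor-like polarizable continuum model of toluene at B3LYP-D3(BJ)/def2-SVP, in electronic energy, lowers the barrier, counted from the reactant at its lowest located minimum, by 1.2 kcal/mol. Going from the gas phase to the SMD (solvation model based on density) continuum model of toluene at B3LYP-D3(BJ)/def2-SVP, in electronic energy, moves the barrier, counted from the reactant at its lowest located minimum, by 0.9 kcal/mol, which counts as about the same. Then I change the solvent and keep both kinds of model. Going from the gas phase to a conductor-like polarizable continuum model of acetonitrile at B3LYP-D3(BJ)/def2-SVP, in electronic energy, lowers the barrier, counted from the reactant at its lowest located minimum, by 2.2 kcal/mol. Going from the gas phase to the SMD (solvation model based on density) continuum model of acetonitrile at B3LYP-D3(BJ)/def2-SVP, in electronic energy, lowers the barrier, counted from the reactant at its lowest located minimum, by 2.0 kcal/mol.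

I turn to where the step leads, the open chain with O3 doubly bonded to C1.

The step has a -30.4 kcal/mol reaction energy in electronic energy between the minima at the two ends of the path at B3LYP-D3(BJ)/def2-SVP in the gas phase.

It has a -25.3 kcal/mol reaction energy in electronic energy between the minima at the two ends of the path at ωB97M-V/def2-TZVP//B3LYP-D3(BJ)/def2-SVP in the gas phase.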